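Question: for the step `[cH:5]1n(c(cc([c:6]1O)=O)C(C)C)-c1cc(-c2ccccc2)ccc1.[CH3:9]>>C1(=CC(=O)[C:6]([C@@H:5](N1c1cc(-c2ccccc2)ccc1)[CH3:9])O)C(C)C`, how long is the forming bond at the saddle point, and how large is the barrier?

In the substrate, C5 carries one hydrogen and is bonded to the ring nitrogen, which bears an aryl group. C6 carries the hydroxyl group and is bonded to the carbonyl carbon of the ring. The isopropyl group stands on the other ring carbon next to the nitrogen. C9 is the carbon of the methyl radical. The C5-C9 bond forms and C6-C5 falls to a single bond, and the product as drawn carries its unpaired electron on C6. The change drawn is an attack of a small carbon radical on a carbon of a six-membered aromatic ring.

From these structures the forecaster reasoned that the radical on C6 would gain from the hydroxyl lone pair and the adjacent carbonyl. Attack at C5 should then be easier than at a simple alkene. The forecaster thought that the ring would lose its partial aromatic character on addition. The forecaster concluded that the barrier should fall between those of methyl addition to an ordinary alkene and to benzene. The forecaster reasoned that only a pi bond would be given up at C5, so the transition state should be early. Such a transition state should have a long forming bond.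

The optimised transition state has a C5-C9 length of 2.24 Å at the saddle point. The forecast of 2.29 Å for C5-C9 was 0.05 Å too long. The ring bond beside it shows C6-C5 of length 1.35 Å at the reactant end of the path, C6-C5 at 1.37 Å in the transition state and C6-C5 at 1.48 Å at the path's end. The new bond shows a C5-C9 distance of 1.53 Å at the product end.

For the energies, the zero is the isolated molecules, with gas-phase electronic energy. Behind the energies and geometries stands a neural network potential named OrbMol v2. The addition faces a 5.1 kcal/mol barrier. The blind forecast of 7.0 kcal/mol for the barrier was 1.9 kcal/mol too high. For the overall change, the computation returns a reaction energy of -27.1 kcal/mol, between the separated, relaxed molecules of the two sides. The barrier belongs to one initial conformer. The potential mimics ωB97M-V/def2-TZVPD. To match DFT on steps of this kind, the energy of the separated reactants was raised by four tenths of a kcal/mol.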